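Before any number, what do the drawn structures show? The step is `COC(=O)C[N+:6](=[CH2:3])[O-:9].C1CC[C:2](=[S:4])C1>>COC(=O)C[N:6]1[CH2:3][S:4][C:2]2(CCCC2)[O:9]1`. The step drawn here, read from left to right, is a 1,3-dipolar cycloaddition of a nitrone to a thiocarbonyl group. Partner A is `[CH2:3]=[N+:6]([O-:9])CC(=O)OC`, which bears C3, N6 and O9, and partner B is `[S:4]=[C:2]1CCCC1`, which bears C2 and S4. C3 is a methylene end carrying only hydrogens. Its neighbour N6 holds the formal positive charge and bears O9, with the formal negative charge, and a further methylene that leads to the ester group. Partner B is a five-membered carbon ring carrying sulfur as a thiocarbonyl group. Beside C2 stand two ring methylene groups.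

Two bonds form, C3-S4 and O9-C2, and a new ring closes. In the same step, C3-N6 drops to a single bond and S4-C2 drops to a single bond. What has to be known next? How long are the new bonds at the saddle point, has one of them run ahead of the other, and how high is the climb?

The optimised saddle point has lengths of 2.48 Å for C3-S4 and 2.07 Å for O9-C2 at the transition state. Set beside them are C3-S4 at 1.86 Å at the product end of the path and O9-C2 at 1.46 Å. The bond orders are of Wiberg's kind, in the IAO basis and the charges are IAO charges, at B3LYP-D3(BJ)/def2-SVP. How far has each new bond come? C3-S4 stands at 35% of its change in bond order at the transition state, and O9-C2 stands at 37% of its change in bond order. At the transition state, O9-C2 and C3-S4 are about equally far along, and along the path O9-C2 and C3-S4 change together. The path has a single stage. Where between the two ends does the saddle point lie? The two forming bonds have made 36% of their change in bond order on average at the transition state, and this is an early transition state. And the bonds already present in the partners? At the saddle point the calculation has C3-N6 with a bond order of 1.44 at the transition state, S4-C2 with a bond order of 1.45 and N6-O9 with a bond order of 1.19.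

Which partner gives electrons? Partner A has given up 0.07 e of charge at the transition state, and partner B has taken up 0.07 e of charge at the transition state. What does bending each partner into shape cost? Unless something else is named, an energy here is a free energy (low modes after Grimme, 1 atm) at ωB97M-V/def2-TZVP on geometries from B3LYP-D3(BJ)/def2-SVP in the gas phase and a barrier is counted from the complex of the two partners. For the bending itself, the electronic distortion energy of partner B at B3LYP-D3(BJ)/def2-SVP in the gas phase, 7.6 kcal/mol, is smaller than that of partner A, 11.0 kcal/mol. The contact between the partners brings an electronic interaction energy of -28.5 kcal/mol between the two distorted partners at the transition state at B3LYP-D3(BJ)/def2-SVP in the gas phase.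

How high, then, is the climb? The calculation gives an 8.2 kcal/mol barrier above the complex of the two partners, in free energy (low modes after Grimme, 1 atm) at ωB97M-V/def2-TZVP//B3LYP-D3(BJ)/def2-SVP in the gas phase. And where does the step end? It ends with a reaction energy that comes to -18.9 kcal/mol between the minima at the two ends of the path, in free energy (low modes after Grimme, 1 atm) at ωB97M-V/def2-TZVP//B3LYP-D3(BJ)/def2-SVP in the gas phase.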